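How does this step run, from the drawn structures to the end of the path: `C[CH:6]=[N+:1]=[N-:7].CS/[CH:4]=[CH:5]/C>>CS[C@H:4]1[C@H:6](C)[N:1]=[N:7][C@@H:5]1C`?

Let us begin with what sits on the reacting atoms. C6 carries a methyl group and a hydrogen and is double-bonded to N1, the central nitrogen, and N7 is the end of that chain. C4 bears a methylthio group, C5 bears a methyl group, and the two are joined by a double bond. Partner A is `C[CH:6]=[N+:1]=[N-:7]`, which bears N1, C6 and N7, and partner B is `C/[CH:5]=[CH:4]/SC`, which bears C4 and C5. The step drawn here, read from left to right, is a 1,3-dipolar cycloaddition of a diazo compound to an alkene.

Two bonds form, C6-C4 and N7-C5, and they close a ring of five atoms: C4, C6, N1, N7 and C5. C6-N1 and C4-C5 each drop to a single bond.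

Now, what would one expect from these structures alone? The forecaster reasoned that C6 would be the electron-rich end of the dipole and that its methyl group would enrich it further. It reasoned that the sulfur lone pair would push density onto C5. It reasoned that the sulfur-bearing carbon C4 would best accept a new bond from C6. The forecaster concluded that C6-C4 would be further along than N7-C5 at the transition state. The forecaster expected a short C6-C4 distance there and a long N7-C5 distance. It expected the groups on both partners to raise the barrier, and it reasoned that partner B would be a poor match for a nucleophilic dipole. From that it guessed a figure for the barrier.

Let us go to the transition state and ask how long the two new bonds are there. The optimised structure has C6-C4 at 2.25 Å and N7-C5 at 2.26 Å at the transition state. The forecast of 2.20 Å for C6-C4 turned out 0.05 Å too short, which counts as a hit. For the nitrogen-carbon contact, the forecast of 2.45 Å for N7-C5 turned out 0.19 Å too long. The product has a C6-C4 distance of 1.54 Å at the product end of the path and an N7-C5 distance of 1.49 Å.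

How far has each bond come by then? The bond orders are of Wiberg's kind, in the IAO basis and the charges are IAO charges, at B3LYP-D3(BJ)/def2-SVP. C6-C4 has made 35% of its change in bond order at the transition state, and N7-C5 has made 31% of its change in bond order. In the bond orders themselves, the bond order of C6-C4 at the transition state, 0.34, and that of N7-C5, 0.30, are about the same. On the balance between the two, the blind forecast that C6-C4 would be further along than N7-C5 at the transition state does not hold: C6-C4 and N7-C5 are about equally far along at the transition state. The two forming bonds have made 33% of their change in bond order on average at the transition state, and this is an early transition state. Along the path the bonds change in one stage.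

Which partner gives electrons on the way up to this point? Partner A has given up 0.11 e of charge at the transition state, and partner B has taken up 0.11 e of charge at the transition state.

Now for the height of the step. Unless the sentence names something else, read every energy as enthalpy at ωB97X-D/def2-TZVP on geometries from B3LYP-D3(BJ)/def2-SVP in the gas phase and every barrier as measured from the separated molecules. On that footing the calculation arrives at a barrier that comes to 17.3 kcal/mol above the separated molecules, in enthalpy at ωB97X-D/def2-TZVP//B3LYP-D3(BJ)/def2-SVP in the gas phase. The blind forecast of 17.0 kcal/mol for the barrier in enthalpy above the separated molecules at ωB97X-D/def2-TZVP//B3LYP-D3(BJ)/def2-SVP in the gas phase turned out 0.3 kcal/mol too low, which counts as a hit.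

What does it cost, in electronic energy, to bend each partner into shape, and what do they get back from each other? The 18.4 kcal/mol of electronic energy to distort partner A, the 9.0 kcal/mol of electronic energy to distort partner B and the electronic interaction energy of -16.7 kcal/mol between them add up to the barrier of 10.7 kcal/mol in electronic energy above the separated molecules at B3LYP-D3(BJ)/def2-SVP in the gas phase.

And where does the step end? The path closes with a -34.5 kcal/mol reaction energy between the separate, relaxed molecules of the two sides, in enthalpy at ωB97X-D/def2-TZVP//B3LYP-D3(BJ)/def2-SVP in the gas phase.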